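Bonds to make and break in `O=[c:5]1[o:6][c:1](-c2ccccc2)[n:7][n:9]1-c1ccc(F)cc1>>O=[C:5]=[O:6].Fc1ccc([N-:9][N+:7]#[C:1]c2ccccc2)cc1`: C1-O6 and N9-C5 break, while C1-N7 and C5-O6 gain order between atoms already joined.

As drawn, from left to right, this step is a loss of carbon dioxide from a 1,3,4-oxadiazol-2(3H)-one to a nitrile imine.

Reactant, then. It is one neutral molecule built on a five-membered ring, and walking round it gives C1, N7, N9, C5, O6. C1 carries a phenyl group, has a double bond to N7 inside the ring and a single bond to the ring oxygen O6. N7 bears no substituent and is singly bonded to N9. N9 carries the para-fluorophenyl group and is singly bonded to the carbonyl carbon C5. C5 holds its exocyclic oxygen by a double bond and O6 by a single bond, so the carbonyl group stands between N9 and O6 in the ring. The N7-N9 bond is there on both sides of the arrow, and both aryl groups stay on the atoms that carry them.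

Cutting C1-O6 and N9-C5 opens the ring at both ends of the C5-O6 unit, and that unit leaves with the exocyclic oxygen as carbon dioxide, `O=[C:5]=[O:6]`. C5-O6 rises to a double bond there, so C5 now bears two double bonds to oxygen. What remains is the open chain `Fc1ccc([N-:9][N+:7]#[C:1]c2ccccc2)cc1`: C1 has its phenyl group and a triple bond to N7, N7 has a formal plus charge, and N9 has a formal minus charge beside its fluorophenyl group.

Counted from the reactant at its lowest located minimum: electronic energies, gas phase, geometries from B3LYP-D3(BJ)/def2-SVP throughout.

Between B3LYP-D3(BJ)/def2-SVP and B3LYP-D3(BJ)/def2-TZVP this step's barrier moves by -2.8 kcal/mol: from 53.6 kcal/mol to 50.8 kcal/mol.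

That move has a median of -2.8 kcal/mol in its class (35 steps computed alike) and runs from -3.3 kcal/mol to -2.5 kcal/mol in eight of ten: this step lies inside that span.

What to allow for on a next step of this class computed alike: 0.5 kcal/mol around the barrier at B3LYP-D3(BJ)/def2-SVP with the class's median added, as in eight of ten or more of these steps.

Held against this step: the sum, 50.8 kcal/mol, lies 0.0 kcal/mol from the barrier at B3LYP-D3(BJ)/def2-TZVP, 50.8 kcal/mol: inside the allowance. With the geometries unchanged, a better level, ωB97M-V/def2-TZVP, gives this step a barrier of 60.4 kcal/mol.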